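One reactant, `C=C(C)NC(N)=O`, and two rearrangements drawn from it. What has to be known before anything is said about energies is which bonds each channel touches.

Channel 1 is `C[C:1](N[C:6](=O)[NH2:4])=[CH2:8]>>C[C:1]1([CH2:8][NH2:4])N[C:6]1=O`. In the reactant the amino nitrogen N4 is bonded to the carbonyl carbon C6, and C1 carries the methylene carbon C8 through a double bond. In the product `C[C:1]1([CH2:8][NH2:4])N[C:6]1=O` the amino group stands on C8, and C6 is bonded to C1, so a three-membered ring of C1, the ring nitrogen and C6 is drawn. Read bond by bond: C6-C1 forms, N4-C8 forms, C6-N4 breaks, and C1-C8 drops to a single bond.

Channel 2 is `C=[C:1](C)[NH:9][C:6](N)=[O:5]>>[H]/[N:9]=[C:6](/N)[O:5][C:1](=C)C`. Here the methylene group and the amino group keep their places. In the reactant C1 is held by N9; in the product `[H]/[N:9]=[C:6](/N)[O:5][C:1](=C)C` it is held by the former carbonyl oxygen O5. Read bond by bond: C1-O5 forms, N9-C1 breaks, N9-C6 rises to a double bond, and C6-O5 drops to a single bond.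

In both channels the reacting atoms form a ring of four atoms at the transition state. The open questions are these. How long are the changing bonds at each saddle point? How far has each come? How high does each barrier stand, and how do the two product sides compare in energy?

Geometry comes before anything else. The saddle point of channel 1 shows lengths of 1.69 Å for C6-C1 and 1.88 Å for N4-C8 and 1.54 Å for C6-N4 at the transition state of channel 1. Of the two bonds that the amino nitrogen takes part in, N4-C8 at the transition state of channel 1, 1.88 Å, is longer than C6-N4, 1.54 Å. The saddle point of channel 2 shows lengths of 1.83 Å for C1-O5 and 1.92 Å for N9-C1 at the transition state of channel 2.

A length alone does not tell what share of a change is done, and for that a measure of bonding is needed: bond orders are Wiberg bond orders in the IAO basis, at B3LYP-D3(BJ)/def2-SVP on the data set's geometries. For the two forming bonds of channel 1, C6-C1 has made 58% of its change in bond order at the transition state of channel 1, and N4-C8 has made 53% of its change in bond order. For the breaking bond, C6-N4 has made 30% of its change in bond order. How do these three stand against one another? On the two forming bonds, at the transition state of channel 1, C6-C1 and N4-C8 are about equally far along. Set against the breaking bond, C6-C1 is further along than C6-N4 at the transition state of channel 1, and N4-C8 is further along than C6-N4 at the transition state of channel 1.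

For channel 2 the same two shares are wanted: C1-O5 has made 48% of its change in bond order at the transition state of channel 2, and N9-C1 has made 58% of its change in bond order. Where between reactant and product does each saddle point lie? By the computed bond orders, the transition state is central in both channels.

Now the energies, and with them the convention: barriers are counted from the reactant as the data set optimised it on its own; unless something else is named they are given in electronic energy, in the gas phase, at B3LYP-D3/TZVP. The energies are the RGD1 data set's own, at B3LYP-D3/TZVP; the set assigned each saddle point to its reaction with a trained classifier and reports no path followed from any of them at a DFT level; bond orders and charges are ours, at B3LYP-D3(BJ)/def2-SVP on the data set's geometries.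

What does each product side amount to? In the calculation, the reaction energy in electronic energy at B3LYP-D3/TZVP in the gas phase (between the molecules of the two sides, each as the data set optimised it on its own) on channel 1, 43.3 kcal/mol, is higher than that on channel 2, 22.0 kcal/mol.

How high are the two barriers from the common zero? Set side by side, going from channel 1 to channel 2 lowers the barrier in electronic energy at B3LYP-D3/TZVP in the gas phase (above the reactant as the data set optimised it on its own) by 22.9 kcal/mol, from 88.9 kcal/mol to 66.0 kcal/mol.

What may be said of the outcome? No winner is named among these channels: the data set holds further channels from this reactant that are not told here.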